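I begin with the ring where the bonds change, in `C1C[N+:1]([O-:6])=[CH:5]C1.C[CH:7]=[S:2]>>C[C@H:7]1[O:6][N:1]2CCC[C@H:5]2[S:2]1`: at the saddle point the reacting atoms N1, C5, S2, C7 and O6 form a ring of five atoms. As drawn, from left to right, this step is a 1,3-dipolar cycloaddition of a nitrone to a thiocarbonyl group.

I read the left side. In `[O-:6][N+:1]1=[CH:5]CCC1`, N1 carries the positive charge, O6 carries the negative charge, and N1 is double-bonded to C5. In `C[CH:7]=[S:2]`, C7 bears the methyl group and is double-bonded to S2. Now the right side. S2 is bonded to C5. O6 is bonded to C7. So C5-S2 is a new bond and O6-C7 is a new bond. C5-N1 drops to a single bond. S2-C7 drops to a single bond. The shape at the saddle point is endo.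

The saddle point and the minima on both sides were optimised at B3LYP-D3(BJ)/def2-SVP in gas phase. That level is the geometry's own. Every other level here is a single point on those same geometries. Three things are open. How high is the barrier at the geometry's own level? What does each other level do to it? And how large is the reaction energy at each of them?

Before any energy, I fix the terms: unless something else is named, an energy here is an electronic energy at B3LYP-D3(BJ)/def2-SVP in the gas phase, and a barrier is counted from the complex of the two partners. I take the shifts now, and the barriers after them. My order goes by the names of the levels: the two that share a basis set, then the one with another functional and another basis set.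

I start with the pair. In electronic energy in the gas phase, the change from B3LYP-D3(BJ)/def2-SVP to B3LYP/6-31G(d)//B3LYP-D3(BJ)/def2-SVP moves the barrier, counted from the complex of the two partners, by 0.2 kcal/mol, which counts as about the same. Now the second level with that basis set. In electronic energy in the gas phase, the change from B3LYP-D3(BJ)/def2-SVP to B3LYP-D3(BJ)/6-31G(d)//B3LYP-D3(BJ)/def2-SVP moves the barrier, counted from the complex of the two partners, by 0.9 kcal/mol, which counts as about the same. Then the remaining level. In electronic energy in the gas phase, the change from B3LYP-D3(BJ)/def2-SVP to ωB97X-D/def2-TZVP//B3LYP-D3(BJ)/def2-SVP raises the barrier, counted from the complex of the two partners, by 2.2 kcal/mol.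

Now the barriers themselves, with the geometry's own level at the head and the same order behind it. The barrier in electronic energy above the complex of the two partners in the gas phase, always with the saddle point and the minima on both sides as optimised at B3LYP-D3(BJ)/def2-SVP, comes to 2.5 kcal/mol at B3LYP-D3(BJ)/def2-SVP, 2.7 kcal/mol at B3LYP/6-31G(d), 1.6 kcal/mol at B3LYP-D3(BJ)/6-31G(d) and 4.7 kcal/mol at ωB97X-D/def2-TZVP.

I turn to the two ends of the path. I start with a reaction energy of -14.9 kcal/mol in electronic energy between the minima at the two ends of the path at B3LYP-D3(BJ)/def2-SVP in the gas phase. Next comes a reaction energy of -14.6 kcal/mol in electronic energy between the minima at the two ends of the path at B3LYP/6-31G(d)//B3LYP-D3(BJ)/def2-SVP in the gas phase. Then comes a reaction energy of -16.1 kcal/mol in electronic energy between the minima at the two ends of the path at B3LYP-D3(BJ)/6-31G(d)//B3LYP-D3(BJ)/def2-SVP in the gas phase. I end on a reaction energy of -18.8 kcal/mol in electronic energy between the minima at the two ends of the path at ωB97X-D/def2-TZVP//B3LYP-D3(BJ)/def2-SVP in the gas phase.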